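Notes to self on the hydrogen shift in `Br[C:5](=[CH2:2])/[CH:4]=[CH:9]\[CH3:3]`, which ends as `Br/[C:5]([CH3:2])=[CH:4]/[CH:9]=[CH2:3]`.

Start with what sits where. C5 carries the bromine and is doubly bonded to the terminal methylene C2. C5 is singly bonded to C4, and C4 is doubly bonded to C9. C9 bears the methyl carbon C3, and H3 is one of the hydrogens on that methyl group. The chain therefore runs C3, C9, C4, C5, C2, with H3 at one end and an open methylene at the other. The C4 to C9 double bond is drawn cis, which puts C3 and C5 on the same side of it.

Reading reactant against product gives the bookkeeping. H3-C3 breaks. H3-C2 forms. C3-C9 rises to a double bond, and C4-C5 rises to a double bond. C9-C4 drops to a single bond, and C5-C2 drops to a single bond. The bromine stays on C5 throughout and C2 ends as a methyl group.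

What would one expect from the drawings alone? The forecaster pictured the hydrogen passing from one chain end to the other with both of its partial bonds present at once, so it expected no intermediate and a path in a single smooth stage. The forecaster reasoned that the hydrogen would be shared about equally between C3 and C2 at the top, so the breaking and the forming bond should change together. The forecaster thought the bromine would act as a spectator and that reactant and product should differ only slightly in energy, so the transition state should stay near the middle of the path. The forecaster argued that the hydrogen would have to be stretched away from C3 while the chain closes around it, and it expected the bromine to change that cost hardly at all.

Conventions before any numbers: what follows is electronic energy at B3LYP-D3(BJ)/def2-SVP in the gas phase wherever nothing else is named, with each barrier counted from the minimum at the reactant end of the path. Also, charges are IAO charges and bond orders are Wiberg bond orders in the IAO basis.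

Now walk the path from the reactant end, keeping an eye on H3 and its two carbon partners. The thing to check near the start of the stretch is where H3 stands relative to C2: 7% into the stretch of the path in which the bonds change, the electronic energy at B3LYP-D3(BJ)/def2-SVP in the gas phase stands at 14.6 kcal/mol above the minimum at the reactant end of the path; H3-C2 is 1.98 Å long (bond order 0.06), H3-C3 is 1.11 Å long (0.89).

Next question: where is the top? In the calculation, the transition state lies at 49% of the stretch of the path in which the bonds change. Its height comes out as a 33.0 kcal/mol barrier in electronic energy above the minimum at the reactant end of the path at B3LYP-D3(BJ)/def2-SVP in the gas phase. A single-point refinement on the same geometry yields a 37.2 kcal/mol barrier in electronic energy above the minimum at the reactant end of the path at ωB97M-V/def2-TZVP//B3LYP-D3(BJ)/def2-SVP in the gas phase. On the height, the blind forecast of 35.0 kcal/mol for the barrier in electronic energy above the minimum at the reactant end of the path at B3LYP-D3(BJ)/def2-SVP in the gas phase lies 2.0 kcal/mol over the calculated value and counts as a hit. As for the location, the blind forecast that the transition state would be central holds: judged by how far the bond changes have come, the transition state is central.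

How do the two bonds to H3 compare at the saddle point? H3-C3 and H3-C2 are about equally far along at the transition state. The sequence: the blind forecast that the two bonds would change together along the path is left without a verdict here.

On the product side, look again at the same two distances, now with H3 beyond the saddle point: 77% into the stretch of the path in which the bonds change, the electronic energy at B3LYP-D3(BJ)/def2-SVP in the gas phase stands at 21.1 kcal/mol above the minimum at the reactant end of the path; H3-C2 is 1.13 Å long (bond order 0.82), H3-C3 is 1.82 Å long (0.11).

Last item, the overall profile. The blind forecast that the path would run in one stage holds: along the path the bonds change in one stage.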